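`CO[c:3]1[cH:5][cH:7]o[cH:1]1.FC(F)(F)[CH:4]=[O:6]`

Six atoms make up the ring in which the bonds change: C1, C3, C5 and C7 from one molecule, C4 and O6 from the other. The four carbons belong to the furan `CO[c:3]1[cH:5][cH:7]o[cH:1]1`. The furan ring has five members, four carbons and one oxygen. That ring oxygen carries no label and stands between C1 and C7, each of which bears a hydrogen. A methoxy group stands on C3, the direct neighbour of C1, and C5 bears a hydrogen and links C3 to C7. Read along the ring from C1 through C3 and C5 to C7, the furan offers a chain of four carbons with the ring oxygen joining its ends. The other molecule is trifluoroacetaldehyde, `FC(F)(F)[CH:4]=[O:6]`. Its carbonyl carbon C4 bears a hydrogen and the trifluoromethyl group, and its carbonyl oxygen is O6.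

Two new bonds join the molecules, and they join the two ends of the carbon chain to the two ends of the carbonyl group: C1-C4 forms at one end and C7-O6 forms at the other. Inside the furan, C1-C3 drops to a single bond, C5-C7 drops to a single bond, and C3-C5 rises to a double bond. C4-O6 drops to a single bond. All of these changes belong to the same step.

The product is `CO[C:3]1=[CH:5][C@@H:7]2O[C@H:1]1[C@H:4](C(F)(F)F)[O:6]2`, a bridged bicycle with seven ring atoms. C1 and C7 are its bridgeheads, and three bridges link them: the former ring oxygen alone, the pair C3 and C5, and the pair C4 and O6. The methoxy group remains on C3, so the product is an enol ether. The trifluoromethyl group remains on C4, now bonded to the bridgehead C1. C7 bears two oxygens, so it is an acetal carbon.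

As drawn, this reaction is a hetero-Diels-Alder reaction of a diene with a heterodienophile; a card of that class is counted over 33 such reactions that we have computed ourselves, each with a path that joins its two ends; all of them are computed here along the path that takes the endo approach, and pair a furan with an aliphatic aldehyde. A barrier counts from the separated molecules; all energies are electronic, at ωB97M-V/def2-TZVP//B3LYP-D3(BJ)/def2-SVP in the gas phase. On the card the middle eight tenths of the barriers run from 14.3 kcal/mol to 28.6 kcal/mol, around a median of 26.1 kcal/mol. With each member left out in turn, the median of the others misses its barrier by 4.6 kcal/mol on the mean and comes within two kcal/mol for 42% of them. The card's estimate for this reaction, made without it, comes to 26.3 kcal/mol. The barrier from the calculation itself is 8.5 kcal/mol. Against the card's middle eight tenths this barrier lies under the span's lower end. At 17.8 kcal/mol too high, the estimate's miss is larger than the card's mean error of 4.6 kcal/mol. At the saddle point, C1-C4 measures 1.83 Å to 1.95 Å in eight of ten of the card's reactions, 1.88 Å by the card's estimate and 1.83 Å in the calculation; C7-O6 measures 1.90 Å to 2.07 Å in eight of ten of the card's reactions, 1.97 Å by the card's estimate and 2.12 Å in the calculation. By how far its bonds have changed, this is a central transition state.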